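Two bonds have to be made in `CO[C:1]1=[CH:7][CH:6]=[CH:4]CC1.CN(C)C(=O)[C:8]#[CH:9]>>CO[C@:1]12CC[C@H:4]([CH:6]=[CH:7]1)[C:8](C(=O)N(C)C)=[CH:9]2`: C1-C9 and C4-C8. Nothing in the drawing has to break outright, and we write the remaining changes on the board one by one. C1-C7 drops to a single bond, and C6-C4 drops to a single bond. C7-C6 rises to a double bond. C9-C8 drops to a double bond. C1 carries the methoxy group, and C8 carries the dimethylamide group. The reacting atoms form a ring of six atoms at the transition state. As drawn, from left to right, this step is a Diels-Alder reaction with an alkyne as the dienophile. Turning an acyl group about its bond to the alkyne carbon can give more than one saddle point, and only one of them is given here, so its barrier is not shown to be the lowest; a check of eight reactions of amide, aldehyde, trifluoromethyl ketone and diester alkynes (b3lyp-d3bj with def2-svp, up to five starts each) found two to four, the two lowest about the same in height on six, close on two.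

We now have a saddle point to talk about, and we ask two plain questions. How high is it? And when several numbers can all be called its barrier, what does each of them count? We need a convention before we write anything down: the level is ωB97M-V/def2-TZVP//B3LYP-D3(BJ)/def2-SVP in the gas phase, the energies are given in electronic energy and a barrier is counted from the separated molecules, unless something else is named.

On that convention, the step has to clear a barrier of 18.4 kcal/mol at ωB97M-V/def2-TZVP//B3LYP-D3(BJ)/def2-SVP in the gas phase, in electronic energy, above the separated molecules. That is our starting entry, and now we go through the kinds of energy one at a time. The next entry on the board is a barrier of 19.4 kcal/mol at ωB97M-V/def2-TZVP//B3LYP-D3(BJ)/def2-SVP in the gas phase, in electronic energy with zero-point energy, above the separated molecules. At B3LYP-D3(BJ)/def2-SVP in the gas phase, electronic energy with zero-point energy in place of electronic energy moves the barrier, counted from the separated molecules, by 1.0 kcal/mol: the two values count as about the same. Then we write a barrier of 18.9 kcal/mol at ωB97M-V/def2-TZVP//B3LYP-D3(BJ)/def2-SVP in the gas phase, in enthalpy, above the separated molecules. The free energy of activation is the difference in Gibbs free energy between the saddle point and the starting molecules in their standard state. Our next entry is a barrier of 32.5 kcal/mol at ωB97M-V/def2-TZVP//B3LYP-D3(BJ)/def2-SVP in the gas phase, in free energy (harmonic, 1 atm), above the separated molecules. At B3LYP-D3(BJ)/def2-SVP in the gas phase, free energy (harmonic, 1 atm) in place of electronic energy raises the barrier, counted from the separated molecules, by 14.1 kcal/mol. Then the low modes get a treatment of their own, and the board carries a barrier of 33.4 kcal/mol at ωB97M-V/def2-TZVP//B3LYP-D3(BJ)/def2-SVP in the gas phase, in free energy (low modes after Grimme, 1 atm), above the separated molecules. The standard state is the last setting we vary, and here we write a barrier of 30.6 kcal/mol at ωB97M-V/def2-TZVP//B3LYP-D3(BJ)/def2-SVP in the gas phase, in free energy (harmonic, 1 M), above the separated molecules next to a barrier of 31.5 kcal/mol at ωB97M-V/def2-TZVP//B3LYP-D3(BJ)/def2-SVP in the gas phase, in free energy (low modes after Grimme, 1 M), above the separated molecules.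

Where does the step lead? It leads to `CO[C@@]12C=C[C@@H](CC1)C(C(=O)N(C)C)=C2`. The step shows a reaction energy of -41.2 kcal/mol at ωB97M-V/def2-TZVP//B3LYP-D3(BJ)/def2-SVP in the gas phase, in electronic energy, between the minima at the two ends of the path. It also shows a reaction energy of -37.8 kcal/mol at B3LYP-D3(BJ)/def2-SVP in the gas phase, in electronic energy, between the minima at the two ends of the path.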